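Which bonds have to be made and broken, and between which atoms, in `CC(=O)OC[C:6]#[N+:5][N-:3][C:8](C)=[O:9]>>CC(=O)OC[c:6]1[o:9][c:8](C)[n:3][n:5]1`? As drawn, from left to right, this step is a ring closure of an N-acyl nitrile imine to a 1,3,4-oxadiazole. C6-O9 is the one new bond, and no bond breaks. The other changes are changes of order, in N3-C8, C6-N5 and C8-O9.

What is the reactant? `C[C:8](=[O:9])[N-:3][N+:5]#[C:6]COC(C)=O` is an open chain with no ring. Its reacting stretch runs through five atoms in the sequence C6, N5, N3, C8, O9. C6 is triply bonded to N5, which carries a formal positive charge. N5 is singly bonded to N3, which carries a formal negative charge. N3 is singly bonded to C8, and C8 is doubly bonded to O9.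

What sits at the two ends of that stretch? C6 bears a methylene group, and the methylene carbon is bound to the oxygen of an acetate ester. C8 bears a methyl group. The ester group has no bond on the list of those that change, and it stays intact on its side chain.

What is new in the product, `CC(=O)OC[c:6]1[n:5][n:3][c:8](C)[o:9]1`? C6-O9 closes a five-membered ring of C6, N5, N3, C8 and O9, and both formal charges are gone. Written with localised bonds, C6-N5, triple in the reactant, is a double bond; N3-C8 rises to a double bond; and C8-O9 drops to a single bond. C6 now bears O9, N5 and the methylene group, while C8 bears O9, N3 and the methyl group.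

The geometries come from B3LYP-D3(BJ)/def2-SVP; the barriers, electronic energies in the gas phase, count from the reactant at its lowest located minimum. From B3LYP-D3(BJ)/def2-SVP to B3LYP-D3(BJ)/def2-TZVP this step's barrier goes from 6.2 kcal/mol to 5.7 kcal/mol: by -0.5 kcal/mol. For that change the class's median is -0.2 kcal/mol over 97 steps computed alike; eight of ten lie between -0.9 kcal/mol and -0.1 kcal/mol; this step lies inside that span. The class's median move, -0.2 kcal/mol, is small: what counts on a next step of this class computed alike is the allowance: the barrier at B3LYP-D3(BJ)/def2-SVP with the median added came within 0.7 kcal/mol of the barrier at B3LYP-D3(BJ)/def2-TZVP in eight of ten or more of these steps. For this step the sum is 6.0 kcal/mol and the barrier at B3LYP-D3(BJ)/def2-TZVP 5.7 kcal/mol: 0.3 kcal/mol apart, within the allowance; with nothing added the two barriers lie 0.5 kcal/mol apart; this step is one of the 97 steps counted.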